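`C/[C:3](c1cccc(C#N)c1)=[S+:9]\[O-:8].FC(F)(F)[C:2]#[CH:6]`

C3 carries a methyl group and a phenyl ring, and that ring has a cyano group at the meta position relative to C3. C3 is double-bonded to S9, and S9 in turn bears O8. As drawn, S9 has a formal positive charge and O8 a formal negative charge, and the molecule `C/[C:3](c1cccc(C#N)c1)=[S+:9]\[O-:8]` is neutral overall. The cyano group is attached to none of the reacting atoms. The partner, `FC(F)(F)[C:2]#[CH:6]`, is a chain of three carbons: C2 and C6 are joined by a triple bond, C2 carries a trifluoromethyl group, and C6 carries one hydrogen. One end of the triple bond is thus substituted with a carbon group, and the other bears hydrogen.

The step joins the two molecules at both ends of each reacting unit. The new bond C3-C2 forms between the carbon bearing the methyl and aryl groups and the carbon bearing the trifluoromethyl group. The new bond O8-C6 forms between the oxygen and the hydrogen-bearing carbon. Two bonds form, and none breaks as drawn. C3-S9 drops to a single bond, and C2-C6 drops to a double bond. The drawn product has no formal charges on S9 or O8.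

That product, `C[C@@:3]1(c2cccc(C#N)c2)[S:9][O:8][CH:6]=[C:2]1C(F)(F)F`, is a five-membered ring of three carbons, one sulfur and one oxygen. Going round it, the ring runs from C3 to S9, O8, C6 and C2, and back to C3. C3 now has four single bonds, to the methyl group, the cyanophenyl ring, S9 and C2, and it is drawn with one defined configuration. The trifluoromethyl group stays on C2, a ring carbon of the double bond and the neighbour of C3. The hydrogen stays on C6, the ring carbon bonded to O8.

This reaction's class has a card, which rests on 33 reactions of our own computing; each is, as drawn, a 1,3-dipolar cycloaddition of a sulfine (a thiocarbonyl oxide) to an alkyne, and has a path that joins its two ends; all of them are computed here along the path that bonds the substituted carbon of the alkyne to the carbon end of the dipole, and vary in the group trans to the oxygen on the thiocarbonyl S-oxide's methyl-bearing carbon and in the group on the triple bond; the same holds of this reaction, which is not one of them. The level is ωB97M-V/def2-TZVP//B3LYP-D3(BJ)/def2-SVP in the gas phase, the energies are electronic, and a barrier counts from the separated molecules. On the card the middle eight tenths of the barriers run from 17.0 kcal/mol to 23.7 kcal/mol, around a median of 19.5 kcal/mol: that median is the estimate for this reaction. Tried on its own members, each left out in turn, the median of the others misses the calculated barrier by 1.9 kcal/mol on the mean; 64% of these estimates lie within two kcal/mol. This reaction's barrier from the calculation itself is 17.4 kcal/mol. Against the card's middle eight tenths this barrier lies inside the span. At 2.1 kcal/mol too high, the estimate's miss is about as large as the card's mean error of 1.9 kcal/mol. At the saddle point, C3-C2 measures 2.32 Å to 2.54 Å in eight of ten of the card's reactions; the estimate, their median, is 2.41 Å, the calculated length 2.39 Å, 0.02 Å apart; O8-C6 measures 1.90 Å to 2.04 Å in eight of ten of the card's reactions; the estimate, their median, is 1.97 Å, the calculated length 2.00 Å, 0.03 Å apart. Which of the two forming bonds is the longer, the estimate has right: C3-C2. Judged by how far the bond changes have come, the transition state is early.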